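Each molecule carries a bromine atom on a carbon that takes part in the reaction. In the diene `Br[C:9]([CH:1]=[CH2:2])=[CH2:7]`, the bromine atom stands on C9, one of the two inner carbons of the chain. C9 is double-bonded to the methylene end C7 and single-bonded to C1. C1 carries one hydrogen and is double-bonded to the second methylene end, C2. The other molecule, `O=C[C:5](Br)=[CH2:3]`, is an alkene with a bromine atom and an aldehyde group on the same carbon, C5. Its other alkene carbon, C3, is a bare methylene end. Neither C5 nor C9 has a hydrogen on it.

The chain of the diene runs C7, C9, C1, C2, and the alkene carbons C5 and C3 span its two ends. Two new carbon-carbon bonds form in this step. C2-C3 forms between two methylene ends, and C7-C5 forms between a methylene end of the diene and the carbon with the bromine atom and the aldehyde group. Along the diene chain, C9-C7 drops to a single bond, C2-C1 drops to a single bond, and C1-C9 rises to a double bond. In the alkene, C3-C5 drops to a single bond.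

The product, `O=C[C@:5]1(Br)[CH2:3][CH2:2][CH:1]=[C:9](Br)[CH2:7]1`, is a cyclohexene whose ring of six carbons runs C5, C7, C9, C1, C2, C3 and back to C5. The bromine atom of the diene stays on C9, now an alkene carbon of the ring, with C1 as its partner. C5 is now a saturated ring carbon that bears the other bromine atom and the aldehyde group, and it is the stereocentre of the product. The methylene carbon C7 lies between the two carbons with bromine on them, and C2 and C3 are neighbouring methylene groups on the other side of the ring.

39 reactions that we have computed ourselves make up a card of this reaction's class: each, as drawn, a Diels-Alder reaction, each with a path that joins its two ends; all of them are computed here along the path that puts the dienophile's carbonyl, cyano or nitro group exo (away from the diene's inner carbons) and places the carbon that bears it 1,3 to the diene's substituted carbon on the new ring, and pair a 2-substituted open-chain diene with a 1,1-disubstituted alkene. The level is ωB97M-V/def2-TZVP//B3LYP-D3(BJ)/def2-SVP in the gas phase, the energies are electronic, and a barrier counts from the separated molecules. The card's barriers have a median of 17.6 kcal/mol; eight of ten lie between 15.8 kcal/mol and 18.5 kcal/mol. As an estimate for a member left out, the median of the others has a mean absolute error of 1.0 kcal/mol; for 90% of the members it lies within two kcal/mol. For this reaction the estimate, the median of the other members, is 17.6 kcal/mol. Computed for this reaction itself, the barrier is 17.5 kcal/mol. That lies inside the span of the card's middle eight tenths. The estimate is 0.1 kcal/mol too high; this miss is smaller than the card's mean error, 1.0 kcal/mol. At the saddle point, for C2-C3 eight of ten of the card's reactions have 1.99 Å to 2.11 Å, the card estimates 2.05 Å, and the calculation gives 2.02 Å; for C7-C5 eight of ten of the card's reactions have 2.45 Å to 2.64 Å, the card estimates 2.53 Å, and the calculation gives 2.63 Å. Judged by how far the bond changes have come, the transition state is early.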